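What sits at the reacting atoms in this step, as drawn? Look at the two sides: `O=[C:7]1[CH2:1]/[C:9](=C\Cc2ccccc2)[O:4]1>>O=[C:7]=[O:4].C(Cc1ccccc1)=[C:9]=[CH2:1]`. The step drawn here, read from left to right, is a loss of carbon dioxide from a 4-alkylidene beta-lactone to an allene. On the left you have one molecule, a lactone with a four-membered ring. Take its atoms in turn. C7 is the carbonyl carbon: it carries the oxygen outside the ring and is bonded to the ring oxygen O4 and to C1. C1 is a methylene carbon with two hydrogens, and its other neighbour is C9. C9 bears no hydrogen: it is bonded to O4 and C1 and, by a double bond outside the ring, to a carbon with one hydrogen. That carbon carries a benzyl group, a methylene linked to a phenyl ring. What stands on the right? Two molecules. One is carbon dioxide, with C7 between O4 and the former carbonyl oxygen. The other is the allene, where C9 stands between C1 and the carbon with the benzyl group, with a double bond to each. Which bonds are gone? C1-C7 breaks and O4-C9 breaks, two bonds of the ring. Which are new on the product side? C1-C9 rises to a double bond, and C7-O4 rises to a double bond. The comparison is of electronic energies in the gas phase; one set of geometries, optimised at B3LYP-D3(BJ)/def2-SVP, serves both levels; a reaction energy is the difference between the separate, relaxed molecules of the two sides. From M06-2X/def2-TZVP to ωB97M-V/def2-TZVP this step's reaction energy goes from -0.2 kcal/mol to 1.3 kcal/mol; that is a shift of +1.5 kcal/mol; the reaction energy's sign turns between the two levels. Among the 60 steps counted for this class, shifts run from +1.3 kcal/mol to +2.1 kcal/mol in eight cases of ten, with a median of +1.5 kcal/mol; this step, one of those counted, lies inside that span. As to a further step of the class, its reaction energy at M06-2X/def2-TZVP plus 1.5 kcal/mol stands for the one at ωB97M-V/def2-TZVP, allowing 0.6 kcal/mol, that span's farthest reach from its median; it is the shift's spread that the margin measures: how near either level comes to the true value is another matter. Worked on this step, -0.2 kcal/mol plus 1.5 kcal/mol makes 1.3 kcal/mol: the value at ωB97M-V/def2-TZVP, to the tenth.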